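`C[C:2](=O)[O:3]/[CH:1]=[C:9](/CC#N)[C:7](C)=[O:4]>>C[C:2](=O)[O:4]/[C:7](C)=[C:9](/CC#N)[CH:1]=[O:3]`

`C[C:2](=O)[O:3]/[CH:1]=[C:9](/Cl)[C:7](C)=[O:4]>>C[C:2](=O)[O:4]/[C:7](C)=[C:9](/Cl)[CH:1]=[O:3]`

The two reactions drawn here belong to one class: read from left to right, each is a 1,5-shift of an acyl group between the two oxygens of an enol ester of a 1,3-dicarbonyl compound.

The single change between the two structures is the group on C9: the cyanomethyl member carries a methylene carbon bearing a cyano group there, and the chloro member carries a chlorine atom. The rest of the drawing is common to both. Each reactant is an enol ester. O3 is the ester oxygen on the vinyl carbon C1, which bears one hydrogen, and C2 is the carbonyl carbon of its acetyl group. C1 is double-bonded to C9, and C9 is also bonded to C7, the carbonyl carbon of a methyl ketone whose oxygen is O4. In both reactions O4-C2 forms and O3-C2 breaks, which moves the acetyl group from O3 to O4 along the chain O3, C1, C9, C7, O4. As drawn, C1-O3 rises to a double bond, C9-C1 drops to a single bond, C7-C9 rises to a double bond and O4-C7 drops to a single bond. The varied group stands on C9, the middle atom of that chain, an atom that forms and breaks no bond and is joined to both oxygen-bearing carbons. Each product is again an enol ester, with the acetyl group on O4 and the methyl group on C7, while C9 bears the varied group and an aldehyde group made of C1 and O3.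

Both kinds of energy rest on the geometries computed at B3LYP-D3(BJ)/def2-SVP, and the harmonic frequencies are computed there too; either member's barrier starts from the reactant at its lowest located minimum; all barriers here come from one level, B3LYP-D3(BJ)/def2-SVP, in the gas phase; which barrier is the lower is said only for gaps over 1.0 kcal/mol; the free energies are for 298.15 K, each molecule taken as an ideal gas at 1 atm.

In electronic energy, the cyanomethyl member has a barrier of 18.0 kcal/mol and the chloro member one of 14.3 kcal/mol; the chloro member's is the lower by 3.7 kcal/mol.

For the cyanomethyl member the barrier in free energy is 18.7 kcal/mol, for the chloro member it is 15.4 kcal/mol; the chloro member's is the lower by 3.3 kcal/mol.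

Between electronic energy and free energy the two barriers move by +0.7 kcal/mol (the cyanomethyl member) and +1.1 kcal/mol (the chloro member): the gap (the chloro member's barrier less the cyanomethyl member's) goes from -3.7 kcal/mol to -3.3 kcal/mol and so moves by 0.4 kcal/mol.

Over 311 counted pairs, made of 235 reactions of this class, 0.6 kcal/mol is the median size of a barrier's move and 0.4 kcal/mol that of a gap's; eight of ten gaps move by 0.7 kcal/mol or less; the order that is called in electronic energy, in 175 pairs, stands in free energy in 148, is turned round in none and is too close to call in 27; this pair is one of those counted.

If a further pair of this class is in question, what the gap is in electronic energy serves as the estimate in free energy, and eight of ten stay within 0.7 kcal/mol of that; a barrier by itself moves by 0.6 kcal/mol in the median, more than a gap (0.4 kcal/mol) but less than twice as far; these numbers are on the change of the kind of energy alone, not on how true the harmonic treatment is.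

Here the gap moves by 0.4 kcal/mol, which is within the allowance of 0.7 kcal/mol; the order of the two holds, with the chloro member the lower in electronic energy as in free energy.

How often such an estimate holds was counted on some computed cases of the class; for further cases it may hold less often.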